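`N#CC/[CH:4]=[S+:7]/[O-:3].CC(=O)[C:1]#[CH:9]`

The ring in which the bonds change has five atoms: C4, S7 and O3 come from one molecule, C1 and C9 from the other. The three-atom part sits in `N#CC/[CH:4]=[S+:7]/[O-:3]`. Its C4 carries one hydrogen and a cyanomethyl group, which is a methylene with a cyano group on the end, and C4 is drawn with a double bond to S7. S7 carries a formal positive charge and holds O3, which carries a formal negative charge. The other molecule is `CC(=O)[C:1]#[CH:9]`, a small ketone with a triple bond. C9 is the bare end of that triple bond and carries only its hydrogen, while C1 carries the acetyl group, a carbonyl with a methyl on it.

With a pencil, the job is to join the two ends of the three-atom part to the two carbons of the triple bond. The new bond C4-C1 forms and the new bond O3-C9 forms, and these two bonds close the ring. C4-S7 drops to a single bond and C1-C9 drops to a double bond. Nothing comes off, and every atom of both molecules ends up in `CC(=O)[C:1]1=[CH:9][O:3][S:7][C@@H:4]1CC#N`.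

The product has a five-membered ring. Reading round it gives C1, C9, O3, S7, C4 and back to C1, with oxygen and sulfur side by side. The acetyl group stays on C1, one carbon of the ring alkene. C9 is the other alkene carbon and keeps its hydrogen. The cyanomethyl group stays on C4, now a saturated ring carbon with its one hydrogen, and a stereocentre drawn as one hand. The formal charges on S7 and O3 are gone from the drawing.

A card of this reaction's class is counted over 49 reactions that we have computed ourselves, each with a path that joins its two ends; each is, as drawn, a 1,3-dipolar cycloaddition of a sulfine (a thiocarbonyl oxide) to an alkyne; all of them are computed here along the path that bonds the substituted carbon of the alkyne to the carbon end of the dipole, and vary in the group trans to the oxygen on the thiocarbonyl S-oxide's hydrogen-bearing carbon and in the group on the triple bond. The level is ωB97M-V/def2-TZVP//B3LYP-D3(BJ)/def2-SVP in the gas phase, the energies are electronic, and a barrier counts from the separated molecules. The card's barriers have a median of 16.8 kcal/mol; eight of ten lie between 14.8 kcal/mol and 23.4 kcal/mol. How far such an estimate carries, the members show: left out in turn and given the median of the others, they are missed by 2.6 kcal/mol on the mean; for 53% of them the estimate lies within two kcal/mol. Left out in its turn, this reaction is given 16.9 kcal/mol. The barrier from the calculation itself is 14.6 kcal/mol. Among the card's barriers this one lies under the lower end of the span that holds eight of ten. The estimate is 2.3 kcal/mol too high; this miss is about as large as the card's mean error, 2.6 kcal/mol. At the saddle point, for C4-C1 eight of ten of the card's reactions have 2.29 Å to 2.43 Å, the card estimates 2.35 Å, and the calculation gives 2.36 Å; for O3-C9 eight of ten of the card's reactions have 1.92 Å to 2.09 Å, the card estimates 2.02 Å, and the calculation gives 1.97 Å. By how far its bonds have changed, this is an early transition state.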